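Bonds to make and break in `C[S@:6](=[O:9])[S:8][CH2:7]c1cccc(C(F)(F)F)c1>>C[S:6][OH:9].FC(F)(F)c1cccc([CH:7]=[S:8])c1`: H7-O9 forms, while H7-C7 and S8-S6 break. As drawn, from left to right, this step is a syn elimination of a thiosulfinate over five centres, giving a thiocarbonyl compound and a sulfenic acid.

Left side first, for my own reference. The one reactant is `C[S@:6](=[O:9])[S:8][CH2:7]c1cccc(C(F)(F)F)c1`. S6 is the thiosulfinate sulfur: it carries a methyl group, a double bond to O9 and a single bond to S8, and the drawing fixes its configuration. S8 is the second sulfur, with S6 and C7 as its two neighbours. C7 is a methylene carbon bearing H7, one unnamed hydrogen, S8 and a six-membered benzene ring. That ring has a trifluoromethyl group meta to C7.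

Right side: two neutral molecules, each with one of the two sulfurs. The first is the sulfenic acid `C[S:6][OH:9]`. Its S6 has the methyl group and O9 as neighbours, with no configuration marked, and S6-O9 drops to a single bond. O9 now bears the former H7, the atom that passes from C7. The second is the thiocarbonyl compound `FC(F)(F)c1cccc([CH:7]=[S:8])c1`. Here C7-S8 rises to a double bond, S8 has C7 as its sole neighbour, and C7 bears one hydrogen and the benzene ring.

The reacting atoms form a ring of five atoms, in the order H7, C7, S8, S6, O9. The hydrogen on the far side of that ring from O9 in the reactant is attached to the carbon next to S8, and the unnamed hydrogen on C7 stays out of the bond list.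

By reaction energy is meant the difference between the separate, relaxed molecules of the two sides; all energies are electronic energies in the gas phase; one set of geometries, optimised at B3LYP-D3(BJ)/def2-SVP, serves both levels. This step's reaction energy is 14.3 kcal/mol at B3LYP-D3(BJ)/def2-SVP and 19.6 kcal/mol at ωB97M-V/def2-TZVP: a shift of +5.3 kcal/mol. Over 83 counted steps of this class, the median shift is +4.9 kcal/mol, with eight of ten between +2.8 kcal/mol and +6.3 kcal/mol; among those counted, this step lies inside that span. As to a further step of the class, the estimate of the reaction energy at ωB97M-V/def2-TZVP is the value at B3LYP-D3(BJ)/def2-SVP plus 4.9 kcal/mol, usually to within 2.1 kcal/mol (how far that span reaches from its median); it is the shift's spread that the margin measures: how near either level comes to the true value is another matter. Worked on this step, 14.3 kcal/mol plus 4.9 kcal/mol makes 19.2 kcal/mol, where ωB97M-V/def2-TZVP gives 19.6 kcal/mol; the two values lie 0.4 kcal/mol apart, inside the margin.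

How often such an estimate holds was counted on some computed cases of the class; for further cases it may hold less often.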